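Study note, one step to run in my head: `C=C[N:5]=[N+:2]=[N-:8].C[C:1]#[C:4]c1ccccn1>>C=C[n:5]1[n:2][n:8][c:1](C)[c:4]1-c1ccccn1`. The forecaster thought of two partners with no strong polarization, both of which would have to bend toward the shape of the ring.

What the drawing shows: N5 carries the vinyl group and N8 is the bare end of the azide. C1 carries the methyl group and C4 the pyridyl ring. N5-C4 and N8-C1 form, and a five-membered ring closes. The step drawn here, read from left to right, is a 1,3-dipolar cycloaddition of an azide to an alkyne. To keep the names straight, partner A is `C=C[N:5]=[N+:2]=[N-:8]`, which bears N2, N5 and N8, and partner B is `C[C:1]#[C:4]c1ccccn1`, which bears C1 and C4.

Back to the forecast, starting with the barrier. The vinyl group on N5 should extend conjugation over the azide and should make it somewhat more willing to react. The pyridyl group on C4 should lower the alkyne orbitals a little. The forecaster argued that an internal alkyne would be more hindered than a terminal one. The forecaster concluded that the two groups would not bring the barrier down enough to offset this.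

The geometry came next in that reasoning. The forecaster reasoned that the two forming bonds would be unequal. The vinyl and pyridyl groups would sit on the same side of the forming ring and should push N5-C4 apart. The substituted end of the azide was mistakenly thought to be the less nucleophilic terminus, when it is in fact the more nucleophilic one. N8-C1 should be the shorter and more advanced contact because it would join the bare terminal nitrogen to the carbon with only a methyl group. Both contacts were expected to stay well above the ring bond lengths of the product and inside the bond-forming range. The transition state should look neither like the reactants nor like the product, and it should therefore be central.

Now for the calculation, beginning with the overall shape of the path. The path has a single stage, and the saddle point on it has a single imaginary frequency of 357i cm-1.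

Next, the contact on the substituted nitrogen. The optimised structure has N5-C4 at 2.23 Å at the transition state. The forecast of 2.30 Å for N5-C4 came out 0.07 Å too long, which counts as a hit. On the side of the terminal nitrogen, the same structure has N8-C1 at 2.16 Å. The forecast of 2.12 Å for N8-C1 came out 0.04 Å too short, which counts as a hit. For scale, the ring ends up with N5-C4 at 1.38 Å at the product end of the path and N8-C1 at 1.36 Å.

How far have the bonds come at the saddle point? The charges are IAO charges and the bond orders are of Wiberg's kind, in the IAO basis, at B3LYP-D3(BJ)/def2-SVP. The structure carries N5-C4 with a bond order of 0.25 at the transition state and N8-C1 with a bond order of 0.29. Inside the two partners it carries N2-N8 with a bond order of 2.11 and C4-C1 with a bond order of 2.41. In terms of progress, N5-C4 has made 21% of its change in bond order, and N8-C1 has made 22% of its change in bond order. On average the two forming bonds stand at 21% of their change in bond order. The blind forecast that the transition state would be central does not hold: this is an early transition state. Charge between the partners stays in view as well: partner A has taken up 0.03 e of charge at the transition state, and partner B has given up 0.03 e of charge at the transition state.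

On to the energies. Barriers are counted from the separated molecules; unless something else is named they are given in electronic energy, in the gas phase, at ωB97M-V/def2-TZVP//B3LYP-D3(BJ)/def2-SVP. Splitting the saddle point into its two partners gives the budget: the 17.4 kcal/mol of electronic energy to distort partner A, the 11.6 kcal/mol of electronic energy to distort partner B and the electronic interaction energy of -15.8 kcal/mol between them add up to the barrier of 13.2 kcal/mol in electronic energy above the separated molecules at B3LYP-D3(BJ)/def2-SVP in the gas phase. Continuum solvent enters next. Going from the gas phase to a conductor-like polarizable continuum model of acetonitrile at B3LYP-D3(BJ)/def2-SVP, in electronic energy, raises the barrier, counted from the separated molecules, by 3.3 kcal/mol. For the other medium, going from the gas phase to a conductor-like polarizable continuum model of toluene at B3LYP-D3(BJ)/def2-SVP, in electronic energy, raises the barrier, counted from the separated molecules, by 1.9 kcal/mol. Over the whole step the calculation has a -71.7 kcal/mol reaction energy in electronic energy between the separate, relaxed molecules of the two sides at ωB97M-V/def2-TZVP//B3LYP-D3(BJ)/def2-SVP in the gas phase.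

Finally, the barrier across the levels. The barrier in electronic energy above the separated molecules in the gas phase, always with the saddle point and the minima on both sides as optimised at B3LYP-D3(BJ)/def2-SVP, comes to 13.2 kcal/mol at B3LYP-D3(BJ)/def2-SVP, 17.9 kcal/mol at B3LYP-D3(BJ)/def2-TZVP, 20.3 kcal/mol at M06-2X/6-311+G(d,p), 18.0 kcal/mol at M06-2X/6-31G(d) and 20.3 kcal/mol at ωB97M-V/def2-TZVP. The blind forecast of 27.0 kcal/mol for the barrier in electronic energy above the separated molecules at ωB97M-V/def2-TZVP//B3LYP-D3(BJ)/def2-SVP in the gas phase came out 6.7 kcal/mol too high.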